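`C[C@:4]1(c2ccncc2)[CH2:3][O:9][C:7]1=O>>C[C:4](c1ccncc1)=[C:7]=O.[CH2:3]=[O:9]`

`C[C@:4]1(c2cccnc2)[CH2:3][O:9][C:7]1=O>>C[C:4](c1cccnc1)=[C:7]=O.[CH2:3]=[O:9]`

One class holds both reactions shown: taken from left to right as drawn, either one is a [2+2] cycloreversion of a beta-lactone to a ketene and a carbonyl compound.

The two structures differ at one place, the group on C4: a 4-pyridyl group in the 4-pyridyl member, a 3-pyridyl group in the 3-pyridyl member. This group is a six-membered ring with one nitrogen, and the change lies in where that nitrogen stands relative to the ring carbon bonded to C4. In the 4-pyridyl member, two ring carbons separate the nitrogen from that carbon on either path round the ring; in the 3-pyridyl member, one ring carbon separates them on the short path. The left-hand side of each reaction is one molecule, a four-membered ring of C4, C3, O9 and C7. The right-hand side is two molecules: a ketene and formaldehyde. C4-C3 and O9-C7 are gone, and the ring with them. C4-C7 rises to a double bond in the ketene, and C3-O9 rises to a double bond in formaldehyde. On both sides the pyridyl group sits directly on C4, an atom whose bonds change, and its nitrogen lies further off. Formaldehyde, made up of C3 and O9, carries no pyridyl group.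

Both reaction energies are defined alike: the difference between the separate, relaxed molecules of the two sides, with the left-hand side subtracted; in the solvent model no structure is relaxed again: reactants and products stand as optimised in the gas phase; neither the kind of energy nor the level changes: each number is an electronic reaction energy at B3LYP-D3(BJ)/def2-SVP; which member has the lower, that is the more negative, reaction energy is said only for differences above 1.0 kcal/mol.

In the gas phase the reaction energy of the 4-pyridyl member is 33.9 kcal/mol and that of the 3-pyridyl member 35.1 kcal/mol: a difference of 1.2 kcal/mol, and the 4-pyridyl member lies lower.

In a conductor-like polarizable continuum model of acetonitrile, 34.0 kcal/mol is computed as the reaction energy of the 4-pyridyl member, 35.1 kcal/mol as that of the 3-pyridyl member; the 4-pyridyl member's reaction energy is the lower of the two, by 1.1 kcal/mol.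

The difference, the 3-pyridyl member's reaction energy less the 4-pyridyl member's, is itself a reaction energy: that of a formal exchange, the 3-pyridyl member's reaction run forwards and the 4-pyridyl member's run backwards.

From the gas phase to the conductor-like model of acetonitrile, +0.1 kcal/mol is the shift of the 4-pyridyl member's reaction energy and 0.0 kcal/mol that of the 3-pyridyl member's: the difference goes from +1.2 kcal/mol to +1.1 kcal/mol, a change of 0.1 kcal/mol.

Within the class (170 counted pairs from 138 reactions), signs aside, the median is 0.4 kcal/mol for a reaction energy's shift and 0.5 kcal/mol for a difference's change, and 1.0 kcal/mol bounds the change in eight pairs out of ten; for the 136 pairs that can be ranked in the gas phase, the ranking in the conductor-like model of acetonitrile is the same in 129, reversed in none and too close to call in 7; this pair is one of the pairs counted for the class.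

Given a further pair from this class, the difference in the conductor-like model of acetonitrile can be put equal to the one in the gas phase, a rule that is off by 1.0 kcal/mol or less eight times out of ten; the ranking is kept in 129 of 136 ranked pairs; here the difference is no steadier than a single reaction energy, whose median shift is 0.4 kcal/mol against 0.5 kcal/mol; the accuracy of the continuum model is not what these counts test.

Held against that rule, this pair's difference changes by 0.1 kcal/mol, within the rule's 1.0 kcal/mol; the ranking is the same both times: the 4-pyridyl member lies lower in the gas phase and in the conductor-like model of acetonitrile.

How often such an estimate holds was counted on some computed cases of the class; for further cases it may hold less often.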